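What could the forecaster see, and what was hidden from it? It saw two drawn molecules, the list of bonds that change, and no number of any kind. Partner A is `C[C:2](=O)[OH:9]`, which bears C2 and O9, and partner B is `[H]/N=[C:1](\C)[NH2:4]`, which bears C1 and N4. The drawing shows an exchange: C2-N4 forms and O9-C1 forms, while C2-O9 breaks and C1-N4 breaks. The hydroxyl group and the amino group each keep their hydrogens. The reacting atoms close a ring of four atoms at the transition state.

From this the forecaster reasoned that all four changes would happen in one event through that small ring. It reasoned that no proton would shuttle between oxygen and nitrogen to ease the exchange. Both trigonal carbons were expected to pass through a roughly tetrahedral arrangement at once, with poor orbital overlap for breaking and making bonds in the same motion. The carbonyl oxygen and the imine nitrogen were thought to help only slightly, so the forecaster expected a costly climb. The forecaster judged the imidic acid to be the weaker tautomer of an amide, so the step should cost energy overall. The forecaster inferred that the transition state would therefore be late, with the ring expected to be tightened already on the product side. The breaking bond at O9 was expected to be stretched beyond the distance still separating O9 from its new carbon.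

What has to be known first is the geometry at O9. At its start the optimised structure has C2-O9 measuring 1.31 Å at the reactant end of the path, and at the saddle point it shows C2-O9 measuring 2.04 Å at the transition state. On this length, the forecast of 1.90 Å for C2-O9 was 0.14 Å too short, which counts as a hit. Where does O9 stand with respect to its new carbon? The same structure shows O9-C1 measuring 1.72 Å. The forecast of 1.80 Å for O9-C1 was 0.08 Å too long, which counts as a hit.

Distances alone do not say how far each bond has come. A convention is needed: by bond order is meant the Wiberg bond order in the IAO basis, by charge the IAO charge, at B3LYP-D3(BJ)/def2-SVP. By that count C2-O9 has covered 80% of the way to its product bond order at the transition state, and O9-C1 has covered 43% of the way to its product bond order. For the two bonds at nitrogen, C2-N4 has covered 59% of the way to its product bond order, and C1-N4 has covered 40% of the way to its product bond order. Over the whole ring, on average the four forming and breaking bonds stand at 56% of their change in bond order. As to the place of the saddle point along the path, the blind forecast that the transition state would be late does not hold: the transition state is central.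

How high is the climb? The convention comes before the number: unless something else is named, an energy here is an electronic energy at M06-2X/def2-TZVP on geometries from B3LYP-D3(BJ)/def2-SVP in the gas phase, and a barrier is counted from the complex of the two partners. The calculation gives a barrier in electronic energy above the complex of the two partners at M06-2X/def2-TZVP//B3LYP-D3(BJ)/def2-SVP in the gas phase that comes to 80.8 kcal/mol. Set against this height, the blind forecast of 52.0 kcal/mol for the barrier in electronic energy above the complex of the two partners at M06-2X/def2-TZVP//B3LYP-D3(BJ)/def2-SVP in the gas phase was 28.8 kcal/mol too low.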